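Question: in `C[C:2](O)=[O:8].C[C:7](C)=[CH2:9]>>C[C:2]1(O)[O:8][C:7](C)(C)[CH2:9]1`, which bonds change between acetic acid and isobutene, and what barrier does the calculation give for this step? The bonds that change in this step: a carbon-carbon bond forms, a carbon-oxygen bond forms, a carbon-carbon double bond becomes a single bond and a carbon-oxygen double bond becomes a single bond; the members of its class, steps that start from two molecules, drawn from a public data set and recomputed here, share this pattern. For the class it counts which bonds change and which of them share an atom, nothing else in the molecules; no member has more than 10 non-hydrogen atoms.

In the acid, the reacting carbon C2 carries a methyl group and a hydroxyl group, and its double bond joins it to the carbonyl oxygen O8, which carries no substituent. In the alkene, the reacting carbon C7 carries two methyl groups, and its double bond joins it to C9, a methylene end with two hydrogens and no other substituent. Each molecule thus brings one double bond and two reacting atoms to the step. The atoms pair across the two molecules: the methylene end meets the carbonyl carbon, and the carbonyl oxygen meets the carbon with the two methyl groups. C2-C9 forms and O8-C7 forms. C2-O8 drops to a single bond, and C7-C9 drops to a single bond. At the saddle point the reacting atoms form a ring of four atoms. The product is an oxetane, and its new ring consists of one oxygen and three carbons. In it, C2 bears the methyl group and the hydroxyl group, C7 bears two methyl groups, O8 links C2 to C7, and C9 is the methylene that links C7 to C2.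

B3LYP-D3(BJ)/def2-SVP for energies, geometries and harmonic frequencies alike, ideal gases at 298.15 K and 1 atm each; in this class two molecules meet at the saddle point, and barriers count from the separated molecules. A Gibbs free energy of activation adds to the electronic barrier the changes in zero-point energy, thermal enthalpy and, times minus the temperature, entropy. For this step the calculation gives 52.5 kcal/mol in electronic energy and 65.9 kcal/mol in free energy: its correction is +13.4 kcal/mol. +13.7 kcal/mol is the entropy term by itself: where two molecules moved and turned freely, one unit does so at the saddle point, and the rest has become vibration. Four in five of 181 counted steps of the class show a correction from +12.1 kcal/mol to +15.3 kcal/mol, median +13.7 kcal/mol; this step's correction lies inside that range. For a further step of the class: its electronic barrier plus 13.7 kcal/mol, margin 1.6 kcal/mol: enough in at least four of five counted steps. On this step the rule predicts 66.2 kcal/mol, the calculation finds 65.9 kcal/mol, 0.3 kcal/mol away, inside the margin.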